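`[H]/[N:8]=[C:7]1/[C:3](O)=[CH:9]N[C:5]1=C`

Let us start with the ring in which the bonds change. At the saddle point the reacting atoms form a ring of four: C5, C7, C3 and C9. We draw the reactant, `[H]/[N:8]=[C:7]1/[C:3](O)=[CH:9]N[C:5]1=C`, and walk round it. It is a ring of five atoms as drawn, with the imine nitrogen N8 hanging off C7, the hydroxyl group on C3, and an exocyclic methylene on C5. The ring nitrogen joins C9 and C5.

Now the product, `C=[C:5]1N[CH:9]1[C:3](O)=[C:7]=[NH:8]`. C7-C5 breaks, and that opens the old ring. C5-C9 forms, and with the nitrogen that already bridges these two carbons we get a ring of three atoms as drawn. C3-C9 drops to a single bond. C3-C7 rises to a double bond. What hangs from C9 in the product is a chain running through C3 and C7 out to N8, with the hydroxyl group still on C3.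

We located the saddle point and the minima on both sides at B3LYP-D3(BJ)/def2-SVP, in the gas phase, and we keep those structures throughout. The other levels are single points on them. So what do we want to know? How high is the climb to this saddle point? How does the number move when we change the level on the same structures? And what does each level make of the energy difference between the two ends?

Before we write any energy on the board, our convention: barriers are counted from the minimum at the reactant end of the path; unless something else is named they are given in electronic energy, in the gas phase, at B3LYP-D3(BJ)/def2-SVP.

The barriers come next, one level after another: keeping the structures of the saddle point and of the minima on both sides as B3LYP-D3(BJ)/def2-SVP gave them, the barrier in electronic energy above the minimum at the reactant end of the path in the gas phase is 97.7 kcal/mol at B3LYP-D3(BJ)/def2-SVP, 96.8 kcal/mol at B3LYP/def2-SVP, 94.9 kcal/mol at M06-2X/def2-TZVP and 96.4 kcal/mol at ωB97M-V/def2-TZVP.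

Now the two ends of the path. At the geometry's own level we find a reaction energy in electronic energy between the minima at the two ends of the path at B3LYP-D3(BJ)/def2-SVP in the gas phase that comes to 63.6 kcal/mol. Dropping the dispersion term leaves us with a reaction energy in electronic energy between the minima at the two ends of the path at B3LYP/def2-SVP//B3LYP-D3(BJ)/def2-SVP in the gas phase that comes to 62.0 kcal/mol. Moving on, we have a reaction energy in electronic energy between the minima at the two ends of the path at M06-2X/def2-TZVP//B3LYP-D3(BJ)/def2-SVP in the gas phase that comes to 56.4 kcal/mol. The fourth entry on the board is a reaction energy in electronic energy between the minima at the two ends of the path at ωB97M-V/def2-TZVP//B3LYP-D3(BJ)/def2-SVP in the gas phase that comes to 58.4 kcal/mol.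

We return to the barrier and take each level against the one that gave the structures, in the same order. Set against B3LYP-D3(BJ)/def2-SVP, B3LYP/def2-SVP//B3LYP-D3(BJ)/def2-SVP moves the barrier, counted from the minimum at the reactant end of the path, by 0.9 kcal/mol, which counts as about the same, both in electronic energy in the gas phase. Set against B3LYP-D3(BJ)/def2-SVP, M06-2X/def2-TZVP//B3LYP-D3(BJ)/def2-SVP lowers the barrier, counted from the minimum at the reactant end of the path, by 2.8 kcal/mol, both in electronic energy in the gas phase. Set against B3LYP-D3(BJ)/def2-SVP, ωB97M-V/def2-TZVP//B3LYP-D3(BJ)/def2-SVP lowers the barrier, counted from the minimum at the reactant end of the path, by 1.3 kcal/mol, both in electronic energy in the gas phase.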